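Reading the groups off the drawing: `C/[N+:5]([CH2-:6])=[CH:3]/c1ccc([N+](=O)[O-])cc1.[CH:7]#[CH:8]>>C[N:5]1[CH2:6][CH:8]=[CH:7][C@@H:3]1c1ccc([N+](=O)[O-])cc1`. In the left-hand molecule, C3 carries one hydrogen and a phenyl ring with a nitro group para to the point of attachment, and it is double-bonded to N5. N5 carries a methyl group and a formal plus charge. C6, the other carbon on N5, is a bare methylene end with a formal minus charge. This molecule is neutral overall: a chain of three atoms, C3, N5 and C6, with the two charges on neighbouring atoms. Across the double bond at N5, the nitrophenyl group stands trans to the methyl group. The partner is ethyne: C7 and C8 are joined by a triple bond, with one hydrogen on each and nothing else. Two bonds form: C3-C7 forms between the nitrophenyl-bearing carbon and one ethyne carbon, and C6-C8 forms between the methylene end and the other. C7-C8 drops to a double bond. N5 ends with single bonds only, and both formal charges are gone. The product is a neutral amine with a new five-membered ring that holds one nitrogen and one carbon-carbon double bond. C3 now bears its hydrogen and the nitrophenyl group as a stereocentre, C6 is a ring methylene, and C7 and C8 each keep one hydrogen. We have computed 33 reactions of this reaction's class ourselves and counted them into a card (the numbers of one class's reactions, counted together); as drawn, each of them is a 1,3-dipolar cycloaddition of an azomethine ylide to an alkyne; they all pair an azomethine ylide with ethyne or a disubstituted alkyne; where a reaction has more than one path, the card counts the one that takes the dipole in the form with the group on its substituted carbon end trans to its N-methyl group. All energies here are electronic, at ωB97M-V/def2-TZVP//B3LYP-D3(BJ)/def2-SVP in the gas phase, and a barrier is measured from the separated molecules. Half of the card's barriers lie under 1.2 kcal/mol, half over it; the middle eight tenths reach from -4.0 kcal/mol to 3.3 kcal/mol; a minus sign means a saddle point that lies below the separated molecules. With each member left out in turn, the median of the others misses its barrier by 2.0 kcal/mol on the mean and comes within two kcal/mol for 58% of them. The card's estimate for this reaction, made without it, comes to 1.1 kcal/mol. This reaction's calculated barrier is 2.2 kcal/mol. Against the card's middle eight tenths this barrier lies inside the span. At 1.1 kcal/mol too low, the estimate's miss is smaller than the card's mean error of 2.0 kcal/mol. The two forming bonds go by length on the card: the shorter of each reaction with the shorter ones, the longer with the longer; at the saddle point, eight of ten of the card's reactions show the shorter forming bond (C6-C8 here) at 2.28 Å to 2.46 Å; estimate 2.37 Å, calculation 2.36 Å; eight of ten of the card's reactions show the longer forming bond (C3-C7 here) at 2.49 Å to 2.73 Å; estimate 2.56 Å, calculation 2.50 Å.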